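`[BH3-:7][NH3+:4].C/[CH:2]=[N:3]/C>>[BH2:7][NH2:4].C[CH2:2][NH:3]C`

`[BH3-:7][NH3+:4].C/[N:3]=[CH:2]/C1OCCO1>>[BH2:7][NH2:4].C[NH:3][CH2:2]C1OCCO1`

The two reactions shown share their class: either one, taken from left to right as drawn, is a transfer of two hydrogens from an amine borane to an imine.

One group tells the two reactions apart: the methyl member has a methyl group on C2 of the imine, and the 1,3-dioxolan-2-yl member has a 1,3-dioxolan-2-yl group, a five-membered ring with two oxygens, on that same carbon. The left-hand side of each reaction holds two molecules, the amine borane and the imine. The amine borane has B7 bonded to N4, with H4 on N4 and H7 on B7. In the imine, C2 and N3 are joined by a double bond. The right-hand side also holds two molecules: one with B7 bonded to N4, now without H4 and H7, and an amine. In both members the right-hand side has two new bonds, H4-N3 and H7-C2, and the bonds H4-N4 and B7-H7 are gone. C2-N3 drops to a single bond. The changed group sits directly on C2, an atom whose bonds change, on both sides of each reaction. On the right-hand side C2 carries the former H7 as well.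

Both reaction energies are defined alike: the difference between the separate, relaxed molecules of the two sides, with the left-hand side subtracted; neither the kind of energy nor the medium changes: each number is an electronic reaction energy in the gas phase; at neither level is a structure relaxed again: reactants and products stand as optimised at B3LYP-D3(BJ)/def2-SVP; which member has the lower, that is the more negative, reaction energy is said only for differences above 1.0 kcal/mol.

The methyl member's reaction energy at B3LYP/def2-SVP amounts to -26.3 kcal/mol, the 1,3-dioxolan-2-yl member's to -30.3 kcal/mol, so that the 1,3-dioxolan-2-yl member lies 4.0 kcal/mol lower.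

Taken at B3LYP-D3(BJ)/def2-SVP, the reaction energy is -26.5 kcal/mol in the methyl member's case and -31.5 kcal/mol in the 1,3-dioxolan-2-yl member's, so that the 1,3-dioxolan-2-yl member lies 5.0 kcal/mol lower.

On paper, the 1,3-dioxolan-2-yl member's reaction forwards and the methyl member's backwards add up to an exchange, whose energy is the 1,3-dioxolan-2-yl member's reaction energy less the methyl member's.

The shifts from B3LYP/def2-SVP to B3LYP-D3(BJ)/def2-SVP are -0.2 kcal/mol (the methyl member) and -1.2 kcal/mol (the 1,3-dioxolan-2-yl member); the difference was -4.0 kcal/mol and becomes -5.0 kcal/mol: a change of 1.0 kcal/mol.

From 126 reactions of this class 152 pairs were formed and counted: signs aside, the median is 0.3 kcal/mol for a reaction energy's shift and 0.2 kcal/mol for a difference's change, and 0.7 kcal/mol bounds the change in eight pairs out of ten; a lower member can be named at B3LYP/def2-SVP in 98 pairs: at B3LYP-D3(BJ)/def2-SVP the same member is lower in 90, the other in none, and the call is too close in 8; this pair was itself counted for the class.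

On a further pair from this class, no correction is applied: the difference at B3LYP/def2-SVP is taken over at B3LYP-D3(BJ)/def2-SVP, and eight times out of ten that misses by 0.7 kcal/mol or less; the lower member stays the lower in 90 of 98 pairs that can be ranked; for a single reaction energy the median shift is 0.3 kcal/mol: above a difference's 0.2 kcal/mol, yet under twice that; the counts compare one setting with the other and give no verdict on either level.

The rule, applied to this pair, misses by 1.0 kcal/mol, outside the 0.7 kcal/mol allowed; and the 1,3-dioxolan-2-yl member keeps the lower reaction energy from B3LYP/def2-SVP to B3LYP-D3(BJ)/def2-SVP.

How often such an estimate holds was counted on some computed cases of the class; for further cases it may hold less often.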